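Bonds to track in `c1ccc([C@H:8]2[CH:7]=[C:6](c3ccco3)[CH2:1][N:5]=[N:9]2)cc1>>c1ccc(/[CH:8]=[CH:7]\[C:6](c2ccco2)=[CH2:1])cc1.[N:5]#[N:9]`: C1-N5 and C8-N9 break, N9-N5 rises to a triple bond, C1-C6 and C7-C8 each rise to a double bond, and C6-C7 drops to a single bond. Note to self on the reactant: it is a six-membered ring of C1, C6, C7, C8, N9 and N5, with the two nitrogens adjacent and doubly bonded to each other. C1 is a methylene carbon sitting between N5 and C6. C6 and C7 share the ring's carbon-carbon double bond; C6 carries a furyl group, attached through the furan carbon next to its oxygen, and C7 carries one hydrogen. C8 is the stereogenic centre, between C7 and N9, with a phenyl group and one hydrogen on it. What is new on the other side: N5 and N9 have left as dinitrogen, and the ring is gone, opened to a four-carbon diene chain running C1, C6, C7, C8. C1 is now a methylene end. C8 is no longer stereogenic: it is an alkene carbon bearing the phenyl group and one hydrogen, and its new double bond to C7 is drawn (Z).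

48 reactions that we have computed ourselves make up a card (a summary in numbers, counted over reactions of one class) of this reaction's class: each is, as drawn, a retro-Diels-Alder loss of dinitrogen from a 3,6-dihydropyridazine to a diene; without exception they start from a 3,6-dihydropyridazine with groups beside nitrogen and on the double bond; the card takes, of each reaction, the path that forms the new stereogenic double bond in the (Z) form. The level is ωB97M-V/def2-TZVP//B3LYP-D3(BJ)/def2-SVP in the gas phase, the energies are electronic, and a barrier counts from the minimum at the reactant end of the path. From 11.0 kcal/mol to 16.7 kcal/mol run the middle eight tenths of the card's barriers; the median of all is 14.0 kcal/mol. As an estimate for a member left out, the median of the others has a mean absolute error of 2.1 kcal/mol; for 40% of the members it lies within two kcal/mol. The estimate for this reaction is 14.0 kcal/mol: the median of the members beside it. This reaction's barrier from the calculation itself is 14.0 kcal/mol. Held against the range that eight in ten of the card's barriers fill, this barrier lies inside it. The estimate came out exactly right, to the tenth; the card's mean error is 2.1 kcal/mol. The two breaking bonds go by length on the card: the shorter of each reaction with the shorter ones, the longer with the longer; at the saddle point, the shorter breaking bond (C1-N5 here): between 1.71 Å and 1.84 Å in eight of ten of the card's reactions, 1.80 Å by the card's estimate, 1.68 Å in the calculation; the longer breaking bond (C8-N9 here): between 1.85 Å and 1.97 Å in eight of ten of the card's reactions, 1.88 Å by the card's estimate, 2.01 Å in the calculation.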